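How high is the barrier for this step, `C[SiH:6](C)[C@@H:7]1[CH:3]=[CH:8][CH:4]=[C:5]1[N+](=O)[O-]>>C[SiH:6](C)[C@H:3]1[CH:7]=[C:5]([N+](=O)[O-])[CH:4]=[CH:8]1`, and what does its transition state look like?

On seeing these structures, the forecaster reasoned that silicon is large and polarizable, that its bond to carbon is long and comparatively weak, and that it can bridge two carbons. Let us read the drawing with that thought in mind. The ring has five carbon atoms. In the reactant the dimethylsilyl group stands on C7, the saturated ring carbon, and the double bonds lie at C3-C8 and C4-C5. The nitro group stands on C5, next to C7. In the product the silicon is on C3, and the double bonds lie at C7-C5 and C8-C4. So Si6-C7 breaks and Si6-C3 forms, C7-C5 and C8-C4 each rise to a double bond, and C3-C8 and C4-C5 each drop to a single bond.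

As drawn, from left to right, this step is a [1,5]-sigmatropic shift of a silyl group around a cyclopentadiene ring.

Now back to the forecaster, one step at a time. The forecaster assumed partial positive character on the migrating silicon and partial negative character on the ring, and it reasoned that the nitro group on C5 should stabilize the transition state somewhat more than the two ends. The forecaster expected this to pull the barrier down a little. The forecaster pictured both contacts to silicon as stretched but still bonding. It expected the contact to C3 to be only slightly longer than the contact to C7. The forecaster judged the two ends to be closely related isomers, and it expected a central transition state.

With those expectations laid out, we can take your first question, the height. Barriers are counted from the minimum at the reactant end of the path; unless something else is named they are given in free energy (harmonic, 1 atm), in the gas phase, at ωB97M-V/def2-TZVP//B3LYP-D3(BJ)/def2-SVP. The calculation gives a barrier of 11.9 kcal/mol in free energy (harmonic, 1 atm) above the minimum at the reactant end of the path at ωB97M-V/def2-TZVP//B3LYP-D3(BJ)/def2-SVP in the gas phase. The blind forecast of 13.0 kcal/mol for the barrier in free energy (harmonic, 1 atm) above the minimum at the reactant end of the path at ωB97M-V/def2-TZVP//B3LYP-D3(BJ)/def2-SVP in the gas phase was 1.1 kcal/mol too high, which counts as a hit. The step as a whole comes with a 0.3 kcal/mol reaction energy in free energy (harmonic, 1 atm) between the minima at the two ends of the path at ωB97M-V/def2-TZVP//B3LYP-D3(BJ)/def2-SVP in the gas phase.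

Now for your second question, the transition state itself. It is a saddle point with a single imaginary frequency of 249i cm-1. The path begins with Si6-C7 at 1.96 Å at the reactant end of the path and reaches Si6-C7 at 2.23 Å at the transition state. The forecast of 2.30 Å for Si6-C7 was 0.07 Å too long, which counts as a hit. On the other side of the silicon, the optimised structure has Si6-C3 at 2.21 Å. The forecast of 2.36 Å for Si6-C3 was 0.15 Å too long, which counts as a hit. The path closes with Si6-C3 at 1.95 Å at the product end of the path.

Distances are one description of that structure, and electrons give us another. Charges are IAO charges and bond orders are Wiberg bond orders in the IAO basis, at B3LYP-D3(BJ)/def2-SVP. Around the silicon we find Si6-C3 with a bond order of 0.39 at the transition state and Si6-C7 with a bond order of 0.35. The ring carries C7-C5 with a bond order of 1.31 and C8-C4 with a bond order of 1.50. Its remaining two changing bonds are C3-C8 with a bond order of 1.30 and C4-C5 with a bond order of 1.34. Put on a common scale, Si6-C3 stands at 51% of its change in bond order, and Si6-C7 stands at 56% of its change in bond order. On average the two forming and breaking bonds stand at 53% of their change in bond order. The same structure has a synchronicity of 0.95 at the transition state. Turning to the motion across the saddle point, Si6-C3 makes up 51% of the stretching of the two forming and breaking bonds in the imaginary mode, and Si6-C7 makes up 49% of the stretching of the two forming and breaking bonds in the imaginary mode. The blind forecast that the transition state would be central holds: this is a central transition state.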